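What did the forecaster have in hand? The drawn reactant `[H]/[N:2]=[C:6](/O)[O:1][CH2:4]N`, the drawn product `N[CH2:4][NH:2][C:6](O)=[O:1]`, the bonds that change, and the method to be used. No energy, no length and no bond order of the calculation was in view.

What do the drawings themselves say? In the reactant the methylene carbon C4 is bonded to O1, and O1 is bonded to C6, which carries a hydroxyl group and a double bond to N2. In the product C4 is bonded to N2. So C4-O1 breaks and C4-N2 forms. N2-C6 drops to a single bond, and C6-O1 rises to a double bond. C4 keeps its amino group on both sides. The reacting atoms C4, O1, C6 and N2 make a ring of four at the transition state.

How did the forecaster get to a barrier? The forecaster reasoned that a saturated carbon shifting between two atoms on the same carbon would have poor overlap at C4, and that this should be costly. It expected the amino group on C4 to donate toward a developing electron deficiency there. It also expected the negative charge to spread over O1, C6 and N2. The barrier should therefore sit somewhat under that of an unassisted shift of this kind, in the forecaster's view.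

How did it get to the lengths and the position? The forecaster pictured iminium-like character at C4, so that both partial bonds would be long rather than tight. It guessed the breaking bond to be slightly longer than the forming one. The forecaster thought that the product would be the more stable side, since a carbonyl group replaces a carbon-nitrogen double bond, and that the transition state should then not be late. It concluded that the transition state would be central.

The energies are electronic energies at B3LYP-D3/TZVP in the gas phase, each side as the set optimised it: the energies and the saddle point come from the RGD1 data set, which assigned the saddle point to this reaction with a trained classifier and reports no path followed from it at a DFT level. Ours are the bond orders (Wiberg, IAO basis) and the IAO charges, at B3LYP-D3(BJ)/def2-SVP on the set's geometries. The set lists the step the other way round, so the barrier at the set's level is counted from the set's energies of the saddle point and of the side told here as the reactant.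

How long are the two partial bonds? The optimised saddle point has C4-O1 at 2.42 Å at the transition state. On this breaking bond, the forecast of 2.10 Å for C4-O1 is 0.32 Å shorter than the calculated value. The partner bond appears as C4-N2 at 2.49 Å. The forecast of 2.05 Å for C4-N2 is 0.44 Å shorter than the calculated value. The guess that the breaking bond would be slightly longer than the forming one does not hold: it is slightly shorter.

How far has each bond come? By bond order, C4-O1 has made 84% of its change in bond order, and C4-N2 has made 17% of its change in bond order. For the pair, the two forming and breaking bonds have made 50% of their change in bond order on average. As to where the saddle point lies: the blind forecast that the transition state would be central holds: the saddle point is central.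

What of the two bonds inside the carbamate fragment? The calculation finds a bond order of 1.52 for N2-C6 at the transition state and a bond order of 1.39 for C6-O1.

How do the two sides compare in energy? The step comes with a reaction energy of -27.2 kcal/mol. The way back has a reverse barrier of 51.4 kcal/mol above the product.

How high is the climb? The computed result is a 24.1 kcal/mol barrier above the reactant. For that height, the blind forecast of 38.0 kcal/mol for the barrier lies 13.9 kcal/mol over the calculated value.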